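`CCC[C:8]([C-:1](C#N)[N+:7](c1ccccc1)=[CH2:6])=[O:5]`

Look at the drawing before any number. C6 is a bare methylene end, double-bonded to N7, and N7 carries a phenyl ring and the formal positive charge. Next to N7 stands C1 with the formal negative charge. C1 holds a cyano group and is joined to C8, a carbonyl carbon with a propyl chain, whose oxygen is O5.

The reaction as drawn is `CCC[C:8]([C-:1](C#N)[N+:7](c1ccccc1)=[CH2:6])=[O:5]>>CCC[C:8]1=[C:1](C#N)[N:7](c2ccccc2)[CH2:6][O:5]1`.

As drawn, from left to right, this step is a ring closure of an acyl azomethine ylide to a 4-oxazoline.

C6-O5 is the new bond, and it closes a ring. N7-C6 drops to a single bond, C8-O5 drops to a single bond, and C1-C8 rises to a double bond. The product has a ring of five atoms, C1, C8, O5, C6 and N7, and carries no formal charges.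

The saddle point and the minima on both sides were optimised at B3LYP-D3(BJ)/def2-SVP, and every other level here is a single point on those geometries. For anyone planning to make this ring, two things are open. How high is the barrier to closing it? And how far does that number differ from one level to another? Energies are given in electronic energy at B3LYP-D3(BJ)/def2-SVP in the gas phase and a barrier is counted from the reactant at its lowest located minimum, unless something else is named.

Begin with the differences. One level keeps the basis set of the geometry's own level. Set against B3LYP-D3(BJ)/def2-SVP, B3LYP/def2-SVP//B3LYP-D3(BJ)/def2-SVP moves the barrier, counted from the reactant at its lowest located minimum, by 0.2 kcal/mol: the two values count as about the same; both barriers are in electronic energy in the gas phase. The next level changes the basis set alone. Set against B3LYP-D3(BJ)/def2-SVP, B3LYP-D3(BJ)/6-31G(d)//B3LYP-D3(BJ)/def2-SVP moves the barrier, counted from the reactant at its lowest located minimum, by 0.6 kcal/mol: the two values count as about the same; both barriers are in electronic energy in the gas phase. Three levels remain, each with its own functional and basis set. Set against B3LYP-D3(BJ)/def2-SVP, M06-2X/6-311+G(d,p)//B3LYP-D3(BJ)/def2-SVP raises the barrier, counted from the reactant at its lowest located minimum, by 1.2 kcal/mol; both barriers are in electronic energy in the gas phase. Then, for the second of these, set against B3LYP-D3(BJ)/def2-SVP, ωB97M-V/def2-TZVP//B3LYP-D3(BJ)/def2-SVP lowers the barrier, counted from the reactant at its lowest located minimum, by 1.1 kcal/mol; both barriers are in electronic energy in the gas phase. And for the third, set against B3LYP-D3(BJ)/def2-SVP, ωB97X-D/def2-TZVP//B3LYP-D3(BJ)/def2-SVP moves the barrier, counted from the reactant at its lowest located minimum, by 0.3 kcal/mol: the two values count as about the same; both barriers are in electronic energy in the gas phase.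

Now the barriers themselves, level by level, with the geometry's own level at the head. On the geometries optimised at B3LYP-D3(BJ)/def2-SVP, the saddle point's and those of the minima on both sides, the barrier in electronic energy above the reactant at its lowest located minimum in the gas phase comes to 5.3 kcal/mol at B3LYP-D3(BJ)/def2-SVP, 5.5 kcal/mol at B3LYP/def2-SVP, 4.7 kcal/mol at B3LYP-D3(BJ)/6-31G(d), 6.5 kcal/mol at M06-2X/6-311+G(d,p), 4.2 kcal/mol at ωB97M-V/def2-TZVP and 5.0 kcal/mol at ωB97X-D/def2-TZVP.

What about the finished ring? Here are the reaction energies, in the same order of levels. The calculation starts from a reaction energy of -8.4 kcal/mol between the reactant and the product, each at its lowest located minimum, in electronic energy at B3LYP-D3(BJ)/def2-SVP in the gas phase. Beside it stands a reaction energy of -9.5 kcal/mol between the reactant and the product, each at its lowest located minimum, in electronic energy at B3LYP/def2-SVP//B3LYP-D3(BJ)/def2-SVP in the gas phase. The change of basis set comes with a reaction energy of -8.8 kcal/mol between the reactant and the product, each at its lowest located minimum, in electronic energy at B3LYP-D3(BJ)/6-31G(d)//B3LYP-D3(BJ)/def2-SVP in the gas phase. The three remaining levels open with a reaction energy of -12.4 kcal/mol between the reactant and the product, each at its lowest located minimum, in electronic energy at M06-2X/6-311+G(d,p)//B3LYP-D3(BJ)/def2-SVP in the gas phase. After that comes a reaction energy of -13.7 kcal/mol between the reactant and the product, each at its lowest located minimum, in electronic energy at ωB97M-V/def2-TZVP//B3LYP-D3(BJ)/def2-SVP in the gas phase. The closing value is a reaction energy of -12.6 kcal/mol between the reactant and the product, each at its lowest located minimum, in electronic energy at ωB97X-D/def2-TZVP//B3LYP-D3(BJ)/def2-SVP in the gas phase.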